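Student: What happens in this elimination, and how far does its barrier move when the level of theory changes?

Tutor: Begin with the bonds. In `C[S@:6]([CH2:7][CH3:3])=[O:1]` the oxygen O1 is bound to sulfur S6, and S6 carries the ethyl group through C7, with C3 beyond it and H3 on C3. On the product side stand `[CH2:3]=[CH2:7]` and `C[S:6][OH:1]`. Reading one side against the other, H3-O1 forms, H3-C3 breaks and C7-S6 breaks, while C3-C7 rises to a double bond and S6-O1 drops to a single bond. Count the atoms that take part: O1, S6, C7, C3 and H3. At the saddle point these reacting atoms form a ring of five atoms, and the hydrogen passes from carbon to oxygen within it.

That is what the structures tell you. They leave open how high the saddle point lies above the sulfoxide, what the two fragments cost once they are apart, and how each answer depends on the functional and the basis set. Before any number, one convention: what follows is electronic energy at B3LYP-D3(BJ)/def2-SVP in the gas phase wherever nothing else is named, with each barrier counted from the reactant at its lowest located minimum.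

The geometries of the saddle point and of the minima on both sides were optimised there, and for them the calculation gives a 24.4 kcal/mol barrier in electronic energy above the reactant at its lowest located minimum at B3LYP-D3(BJ)/def2-SVP in the gas phase. For the separated ethene and sulfenic acid it gives a reaction energy of 14.3 kcal/mol in electronic energy between the separate, relaxed molecules of the two sides at B3LYP-D3(BJ)/def2-SVP in the gas phase.

Now keep those geometries and change the functional alone, leaving the basis set as it was. The calculation then gives a 26.4 kcal/mol barrier in electronic energy above the reactant at its lowest located minimum at PBE0-D3(BJ)/def2-SVP//B3LYP-D3(BJ)/def2-SVP in the gas phase. Against the geometry's own level, going from B3LYP-D3(BJ)/def2-SVP to PBE0-D3(BJ)/def2-SVP//B3LYP-D3(BJ)/def2-SVP, in electronic energy in the gas phase, raises the barrier, counted from the reactant at its lowest located minimum, by 2.1 kcal/mol. For the products it gives a reaction energy of 19.1 kcal/mol in electronic energy between the separate, relaxed molecules of the two sides at PBE0-D3(BJ)/def2-SVP//B3LYP-D3(BJ)/def2-SVP in the gas phase.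

Next, stay with that second functional and change the basis set. The calculation gives a 33.6 kcal/mol barrier in electronic energy above the reactant at its lowest located minimum at PBE0-D3(BJ)/def2-TZVP//B3LYP-D3(BJ)/def2-SVP in the gas phase. Here going from B3LYP-D3(BJ)/def2-SVP to PBE0-D3(BJ)/def2-TZVP//B3LYP-D3(BJ)/def2-SVP, in electronic energy in the gas phase, raises the barrier, counted from the reactant at its lowest located minimum, by 9.2 kcal/mol. The product side comes out with a reaction energy of 26.5 kcal/mol in electronic energy between the separate, relaxed molecules of the two sides at PBE0-D3(BJ)/def2-TZVP//B3LYP-D3(BJ)/def2-SVP in the gas phase.

Finally, hold this basis set and take the third functional. For the products the calculation gives a reaction energy of 22.5 kcal/mol in electronic energy between the separate, relaxed molecules of the two sides at ωB97X-D/def2-TZVP//B3LYP-D3(BJ)/def2-SVP in the gas phase. For the saddle point it gives a 37.0 kcal/mol barrier in electronic energy above the reactant at its lowest located minimum at ωB97X-D/def2-TZVP//B3LYP-D3(BJ)/def2-SVP in the gas phase. Set against the starting level, going from B3LYP-D3(BJ)/def2-SVP to ωB97X-D/def2-TZVP//B3LYP-D3(BJ)/def2-SVP, in electronic energy in the gas phase, raises the barrier, counted from the reactant at its lowest located minimum, by 12.6 kcal/mol.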